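Which bonds have to be made and which broken when these two molecules react, as drawn in `CC[C:2]1=[CH:1][CH:8]=[CH:9]C1.C[CH:7]=[O:6]>>CC[C@@:2]12C[C@@H:9]([CH:8]=[CH:1]1)[O:6][C@H:7]2C`?

The bonds to make are C2-C7 and C9-O6. As drawn, from left to right, this step is a hetero-Diels-Alder reaction of a diene with a heterodienophile. On the left stands `CC[C:2]1=[CH:1][CH:8]=[CH:9]C1`, a cyclopentadiene with an ethyl group on C2. Its five-membered ring runs through C2, C1, C8 and C9 to an unlabelled methylene carbon that links C9 to C2; the double bonds are C2-C1 and C8-C9, joined by the single bond C1-C8. Its partner, `C[CH:7]=[O:6]`, is acetaldehyde, in which C7 carries a methyl group and a hydrogen and is double-bonded to O6. On the right stands one molecule made from both, `CC[C@@:2]12C[C@@H:9]([CH:8]=[CH:1]1)[O:6][C@H:7]2C`. Here C2-C1 drops to a single bond, C8-C9 drops to a single bond and C7-O6 drops to a single bond, while C1-C8 rises to a double bond. A new six-membered ring runs through C2, C1, C8, C9, O6 and C7, and the methylene carbon bridges C2 and C9. C2 carries the ethyl group, the bridge, C1 and C7, and has no hydrogen. C9 carries a hydrogen, the bridge, C8 and O6. C7 carries its methyl group, its hydrogen, O6 and C2. O6 is the ring oxygen between C7 and C9.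

Electronic energies in the gas phase are used throughout; the geometries come from B3LYP-D3(BJ)/def2-SVP and stay the same at both levels; reaction energies are differences between the separate, relaxed molecules of the two sides. For this step the calculation gives a reaction energy of -0.4 kcal/mol at B3LYP/def2-SVP and of -8.2 kcal/mol at B3LYP-D3(BJ)/def2-SVP: a shift of -7.8 kcal/mol. Over 648 counted steps of this class, the median shift is -6.7 kcal/mol and eight of ten fall between -8.3 kcal/mol and -5.1 kcal/mol; this step is among those counted and lies inside that span. Given a further step of the class, take 6.7 kcal/mol off the value at B3LYP/def2-SVP, and the result estimates its reaction energy at B3LYP-D3(BJ)/def2-SVP; the margin is 1.6 kcal/mol (how far the span above reaches from its median); such a margin covers the move from one level to the other and says nothing of the error left at the second. Applied to this step, the rule turns -0.4 kcal/mol into -7.1 kcal/mol (less 6.7 kcal/mol), where B3LYP-D3(BJ)/def2-SVP gives -8.2 kcal/mol, 1.1 kcal/mol away, inside the margin.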